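Student: How far does the barrier of a step like this one depend on the way it is calculated, and what should I allow for on the next step of its kind?

Tutor: Let us start from the groups in the drawing, `C/[CH:1]=[N:5]/C[NH:8][CH:7]=O>>C[CH:1]([N:5]1C[NH:8]1)[CH:7]=O`.

A carbon-carbon bond forms, a nitrogen-nitrogen bond forms, a carbon-nitrogen bond breaks and a carbon-nitrogen double bond becomes a single bond: this step and the other members of its class, steps that start from one molecule, taken from two public data sets and computed anew, share this pattern of bonds. For the class it counts which bonds change and which of them share an atom, nothing else in the molecule; no member has more than 10 non-hydrogen atoms.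

The reactant is one open chain. C1 carries a methyl group and one hydrogen, and its double bond runs to N5, the nitrogen of an imine. N5 also carries a methylene carbon, and that carbon links it to N8. N8 carries one hydrogen and the formyl group, whose carbon is C7, and this makes that end of the chain a formamide. C7 bears its oxygen and one hydrogen. In the step, N8-C7 breaks and C7-C1 forms, which moves the formyl group from N8 onto C1. N8-N5 forms as well, and C1-N5 drops to a single bond. The reacting atoms form a ring of four atoms at the saddle point. The product has a new three-membered ring, a diaziridine, made of N5, N8 and the methylene carbon, and C1 now bears the formyl group.

The geometries come from B3LYP-D3(BJ)/def2-SVP; the barriers, electronic energies in the gas phase, count from the minimum at the reactant end of the path. The barrier of this step: 95.7 kcal/mol at B3LYP/def2-SVP; 94.8 kcal/mol at B3LYP-D3(BJ)/def2-SVP; the move, -0.9 kcal/mol. That move has a median of -0.4 kcal/mol in its class (35 steps computed alike) and runs from -1.2 kcal/mol to +0.2 kcal/mol in eight of ten: this step lies inside that span. In the median the class hardly moves, by -0.4 kcal/mol: what matters is the allowance; for a next step of this class computed alike, add the class's median to its barrier at B3LYP/def2-SVP and allow 0.8 kcal/mol either way for the barrier at B3LYP-D3(BJ)/def2-SVP: the sum lay that near in eight of ten or more of the steps counted. This step's own two misses: 0.9 kcal/mol with nothing added, 0.5 kcal/mol with the median added (95.3 kcal/mol against 94.8 kcal/mol); the second is within the allowance. This step is one of the 35 steps counted.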